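Start at the reactant end of the path, where every bond is still as drawn: `F[Si:9](F)(F)[CH2:5]/[CH:8]=[CH:1]/c1ccccc1`. Reading along the chain: Si9 carries three fluorines and sits on C5, a methylene carbon with two hydrogens. C5 is joined by a single bond to C8, and C8 by a double bond to C1. C8 and C1 each hold one hydrogen, and C1 also holds the phenyl group. The double bond is drawn trans. That is the whole molecule: an allylsilane with its silicon on the saturated end of a three-carbon chain and its phenyl group on the alkene end. The other end of the path is `F[Si:9](F)(F)[C@H:1](c1ccccc1)[CH:8]=[CH2:5]`, an isomer of the reactant. The step drawn here, read from left to right, is a 1,3-silyl shift of an allylsilane.

Bond bookkeeping, for later me. Si9-C1 forms and Si9-C5 breaks, one of each. The carbon chain keeps its three atoms in the same sequence, C5, C8, C1, and what changes inside it is where the double bond stands: C5-C8 rises to a double bond and C8-C1 drops to a single bond. Silicon keeps its three fluorines, the phenyl group stays on C1, and each carbon of the chain keeps its hydrogens.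

Now what sits on each reacting atom, as drawn. Si9 has three fluorines plus C5 in the reactant, and three fluorines plus C1 in the product. C5 holds two hydrogens in both structures; in the reactant it is bonded to silicon and C8, in the product to C8 alone, as the methylene end of a vinyl group. C8 is the middle carbon, with one hydrogen as its only substituent at both ends of the path. C1 begins as an alkene carbon bearing a hydrogen and the phenyl group, and ends as a saturated carbon with four different groups on it: hydrogen, phenyl, the trifluorosilyl group and the vinyl group. The product is drawn with one defined configuration at C1, a stereocentre that the reactant lacks. In the reactant the phenyl group stands directly on the double bond; in the product C1 lies between the phenyl group and the double bond.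

A bond's progress is the share made of its change in Wiberg bond order from end to end of the path; the energies, electronic, in the gas phase, at B3LYP-D3(BJ)/def2-SVP, count from the minimum at the reactant end of the path. The step has a barrier of 47.0 kcal/mol and a reaction energy of +5.5 kcal/mol. The saddle point in numbers: Si9-C1 2.18 Å (bond order 0.33) and Si9-C5 2.22 Å (bond order 0.31). There the two forming and breaking bonds have come 52% of their way on the mean; in its class, 181 steps computed alike, the median is 51% and eight of ten lie between 49% and 53%: this step lies at the upper edge of that span, within a point of its end. Halved at the median of their reaction energies, +4.2 kcal/mol, these steps show a median of 51% at the saddle points of the less uphill half and of 53% in the other half: in this class the bonds have come less far at the saddle points of the less uphill steps; this step is of the more uphill half. The 167 classes computed alike, cut in three by their median reaction energies: in the most downhill third (-107.9 kcal/mol to -35.0 kcal/mol) the classes' saddle points lie at a median of 26%, in the middle third at 39%, in the third at the uphill end (-7.8 kcal/mol to +38.4 kcal/mol) at 51%; this step's class, at +4.2 kcal/mol, is of the last third; for related steps textbooks know this direction, the more downhill the earlier the saddle point, as the Hammond postulate. Of every 100 steps of this step's class 0 have the bond in Si9-C1's place further along at the saddle point, 98 the one in Si9-C5's place, and in 2 the two are level or no call can be made; in this step Si9-C5 is the further along. Within 2 points of the median of this step's class: there lie eight of ten or more of its steps, and so much a next step of the class has to allow for; less far the less uphill that next step is.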